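`C[c:10]1[n:11][cH:4][cH:6][n:5][n:1]1.C[Se][CH:2]=[CH2:8]`

A methyl group sits on C10, the ring carbon between N1 and N11. C6 carries a single hydrogen and has N5 and C4 as its ring neighbours. In the second molecule the methylselanyl group stands on C2, and C8 is a bare methylene end. The ring has six members, three of them nitrogen. N1 and N5 are neighbours in it.

The reaction as drawn is `C[c:10]1[n:11][cH:4][cH:6][n:5][n:1]1.C[Se][CH:2]=[CH2:8]>>C[Se][C@@H:2]1[C@H:6]2[CH:4]=[N:11][C@:10](C)([N:1]=[N:5]2)[CH2:8]1`.

As drawn, from left to right, this step is a Diels-Alder reaction of an azine with an alkene.

Which bonds must change? Two bonds form, C10-C8 and C6-C2. C8-C2 drops to a single bond. In the product as drawn N1-N5 and N11-C4 are double bonds. Three two-atom bridges join C10 and C6 there: C8 and C2, N1 and N5, N11 and C4. C10 keeps its methyl group, C2 keeps its methylselanyl group, and C8 now sits in a bridge as a methylene unit.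

What should happen when the two molecules meet? The forecaster reasoned that the ring with its three nitrogens would be strongly electron-deficient. It reasoned that the selenium lone pair would push electron density onto C8. The forecaster argued that C10 would be the most electrophilic end of the ring component and that C8 would be the nucleophilic end of the alkene. It thought that C6 would be the less electrophilic ring end. C10-C8 should therefore change before C6-C2. The methyl group on C10 was thought to leave that order alone.

The forecaster pictured a single stage through one transition state and no intermediate. Both new bonds should be partly made at that transition state. It should stand at a central point of the path. The forecaster thought the selenium group would lower the barrier against an unsubstituted alkene, and it thought the methyl group on C10 and the lost stabilisation of the ring would raise it a little.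

Now to the path itself. What follows is electronic energy at B3LYP-D3(BJ)/def2-SVP in the gas phase wherever nothing else is named, with each barrier counted from the complex of the two partners. By bond order is meant the Wiberg bond order in the IAO basis. Two contacts are worth following from one end of the stretch to the other, the one between C10 and C8 and the one between C6 and C2. Where do these atoms stand at the opening of the stretch? 1% into the stretch of the path in which the bonds change, the electronic energy at B3LYP-D3(BJ)/def2-SVP in the gas phase stands at 9.9 kcal/mol above the complex of the two partners; C10-C8 is 2.55 Å long (bond order 0.06), C6-C2 is 2.71 Å long (0.04).

Where on the path does the saddle point come? In the calculation, the transition state comes at 53% of the stretch of the path in which the bonds change. As to its position, the blind forecast that the transition state would be central holds: judged by how far the bond changes have come, the transition state is central.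

How high does it stand? The climb to the transition state comes out as a 25.5 kcal/mol barrier in electronic energy above the complex of the two partners at B3LYP-D3(BJ)/def2-SVP in the gas phase. Beside it stands a 26.8 kcal/mol barrier in electronic energy above the complex of the two partners at ωB97M-V/def2-TZVP//B3LYP-D3(BJ)/def2-SVP in the gas phase. The blind forecast of 17.0 kcal/mol for the barrier in electronic energy above the complex of the two partners at B3LYP-D3(BJ)/def2-SVP in the gas phase lies 8.5 kcal/mol under the calculated value.

Do the two new bonds change together or one after the other? Along the stretch, C10-C8 is half changed at 54% of the stretch of the path in which the bonds change, and C6-C2 is half changed at 61% of that stretch. The blind forecast that C10-C8 would change before C6-C2 along the path has the numbers leaning in its favour: they put C10-C8 ahead, though not by enough on every measure for a firm call.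

And how many stages does the path have? The forecast that the path would run in one stage holds: along the path the bonds change in one stage.

What remains is to look at the same two bonds at the far end of the stretch, where the three bridges between C10 and C6 can be sought in the geometry. The optimised path has 100% into the stretch of the path in which the bonds change, the electronic energy at B3LYP-D3(BJ)/def2-SVP in the gas phase stands at 0.3 kcal/mol below the complex of the two partners; C10-C8 is 1.61 Å long (bond order 0.91), C6-C2 is 1.70 Å long (0.88). At 100% of that stretch the path is not yet at its end: the energy there lies 5.3 kcal/mol above the minimum at the product end of the path. The step as a whole has a reaction energy of -5.6 kcal/mol in electronic energy between the minima at the two ends of the path at B3LYP-D3(BJ)/def2-SVP in the gas phase. B3LYP-D3(BJ)/def2-SVP puts this step's reaction energy too high: on the same geometries ωB97M-V/def2-TZVP gives -11.7 kcal/mol.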